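What is "the barrier" of this step, if one saddle point can be quoted as several different numbers?

Let us begin with the bonds, and with the drawing that carries their labels: `C/[N+:3]([O-:1])=[CH:6]/c1ccccc1Cl.N#CC[C:5]#[CH:8]>>C[N:3]1[O:1][C:5](CC#N)=[CH:8][C@@H:6]1c1ccccc1Cl`. Two bonds form, C6-C8 and O1-C5. C6-N3 drops to a single bond. C8-C5 is a triple bond on the left and a double bond on the right. C6 keeps its chlorophenyl ring, C5 keeps its cyanomethyl group, and the formal charges on N3 and O1 are gone in the product. Count around the new ring of the product and you meet one nitrogen, one oxygen and three carbons.

The step drawn here, read from left to right, is a 1,3-dipolar cycloaddition of a nitrone to an alkyne.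

Now your question can be taken in parts. How high is the saddle point between these two ends? Which number belongs to which kind of energy? And how far does the height move when the level changes on unchanged geometries? We need one agreed way of speaking. Unless the sentence names something else, read every energy as electronic energy at ωB97M-V/def2-TZVP on geometries from B3LYP-D3(BJ)/def2-SVP in the gas phase and every barrier as measured from the separated molecules.

Read that way, the step has a barrier of 10.9 kcal/mol above the separated molecules, in electronic energy at ωB97M-V/def2-TZVP//B3LYP-D3(BJ)/def2-SVP in the gas phase. That is our starting point, and each kind of energy from here on is a new reading of the same saddle point.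

The first stop on the ladder is a barrier of 11.7 kcal/mol above the separated molecules, in electronic energy with zero-point energy at ωB97M-V/def2-TZVP//B3LYP-D3(BJ)/def2-SVP in the gas phase. The second stop is a barrier of 11.3 kcal/mol above the separated molecules, in enthalpy at ωB97M-V/def2-TZVP//B3LYP-D3(BJ)/def2-SVP in the gas phase. The barrier, counted from the separated molecules, moves by 0.4 kcal/mol when enthalpy takes the place of electronic energy at B3LYP-D3(BJ)/def2-SVP in the gas phase: the two values count as about the same. The third stop is a barrier of 24.6 kcal/mol above the separated molecules, in free energy (harmonic, 1 atm) at ωB97M-V/def2-TZVP//B3LYP-D3(BJ)/def2-SVP in the gas phase. The barrier, counted from the separated molecules, rises by 13.7 kcal/mol when free energy (harmonic, 1 atm) takes the place of electronic energy at B3LYP-D3(BJ)/def2-SVP in the gas phase. The treatment of the low modes comes next, with a barrier of 25.6 kcal/mol above the separated molecules, in free energy (low modes after Grimme, 1 atm) at ωB97M-V/def2-TZVP//B3LYP-D3(BJ)/def2-SVP in the gas phase.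

One choice remains on this ladder. The standard state of a free energy for dissolved species is the agreed concentration at which each species is counted. On that footing, the harmonic treatment stands at a barrier of 22.7 kcal/mol above the separated molecules, in free energy (harmonic, 1 M) at ωB97M-V/def2-TZVP//B3LYP-D3(BJ)/def2-SVP in the gas phase. The low-mode treatment stands at a barrier of 23.7 kcal/mol above the separated molecules, in free energy (low modes after Grimme, 1 M) at ωB97M-V/def2-TZVP//B3LYP-D3(BJ)/def2-SVP in the gas phase.

Now return to electronic energy and change the level, keeping the geometries. Level after level on the same structures (the saddle point and the minima on both sides, from B3LYP-D3(BJ)/def2-SVP), the barrier in electronic energy above the separated molecules in the gas phase reads 7.1 kcal/mol at B3LYP-D3(BJ)/def2-SVP, 15.6 kcal/mol at B3LYP/6-31G(d), 12.9 kcal/mol at ωB97X-D/6-311+G(d,p) and 10.9 kcal/mol at ωB97M-V/def2-TZVP. Two of these can be laid directly against the level of the geometry. Set against B3LYP-D3(BJ)/def2-SVP, B3LYP/6-31G(d)//B3LYP-D3(BJ)/def2-SVP raises the barrier, counted from the separated molecules, by 8.5 kcal/mol; both barriers are in electronic energy in the gas phase. Set against B3LYP-D3(BJ)/def2-SVP, ωB97X-D/6-311+G(d,p)//B3LYP-D3(BJ)/def2-SVP raises the barrier, counted from the separated molecules, by 5.8 kcal/mol; both barriers are in electronic energy in the gas phase.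

That leaves one thing to ask: where does the step lead? The step has a reaction energy that comes to -35.8 kcal/mol between the minima at the two ends of the path, in electronic energy at B3LYP-D3(BJ)/def2-SVP in the gas phase. It has a reaction energy that comes to -41.8 kcal/mol between the minima at the two ends of the path, in electronic energy at ωB97M-V/def2-TZVP//B3LYP-D3(BJ)/def2-SVP in the gas phase.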